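`C/C(c1cccnc1)=[C:1]1\[CH2:7][C:4](=O)[O:3]1`

C7-C4, O3-C1, C7-C1 and C4-O3: which of these bonds have to be made and which broken in `C/C(c1cccnc1)=[C:1]1\[CH2:7][C:4](=O)[O:3]1>>CC(c1cccnc1)=[C:1]=[CH2:7].O=[C:4]=[O:3]`?

The step drawn here, read from left to right, is a loss of carbon dioxide from a 4-alkylidene beta-lactone to an allene.

What is the molecule on the left? It is a lactone built on a four-membered ring. The ring runs from C1 to the methylene carbon C7, on to the carbonyl carbon C4, to the ring oxygen O3 and back to C1.

What sits at these atoms? C1 carries a double bond out of the ring to a carbon that bears a methyl group and a pyridine ring, attached meta to the pyridine nitrogen. C7 bears two hydrogens, and C4 bears the carbonyl oxygen.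

What stands on the right? There are two molecules. One is carbon dioxide, in which C4 is bound to O3 and to the oxygen that was the carbonyl oxygen. The other is an allene, in which C1 stands between the methylene end C7 and the carbon with the methyl group and the pyridine ring.

Which bonds are gone? C7-C4 breaks, and O3-C1 breaks.

Which bonds are new on the right? C7-C1 rises to a double bond, and C4-O3 rises to a double bond. Each of these joins atoms already bonded on the left.

One set of geometries, optimised at B3LYP-D3(BJ)/def2-SVP, serves both levels; all energies are electronic energies in the gas phase; each reaction energy is taken between the separate, relaxed molecules of the two sides.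

For this step the calculation gives a reaction energy of 0.9 kcal/mol at B3LYP-D3(BJ)/def2-SVP and of -5.6 kcal/mol at B3LYP-D3(BJ)/def2-TZVP: the reaction energy shifts by -6.5 kcal/mol; so the reaction energy changes sign with the level.

Within the class, over 60 counted steps, the median shift is -6.2 kcal/mol and eight of ten fall between -7.3 kcal/mol and -5.8 kcal/mol; among those counted, this step lies inside that span.

For a further step in this class, take 6.2 kcal/mol off the value at B3LYP-D3(BJ)/def2-SVP, and the result estimates its reaction energy at B3LYP-D3(BJ)/def2-TZVP, allowing 1.1 kcal/mol, that span's farthest reach from its median; such a margin covers the move from one level to the other and says nothing of the error left at the second.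

On this step: 0.9 kcal/mol less 6.2 kcal/mol gives -5.3 kcal/mol, where B3LYP-D3(BJ)/def2-TZVP gives -5.6 kcal/mol; the difference, 0.3 kcal/mol, is inside the margin.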